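What can I read off this step from its two sides? Take the groups on the reacting atoms as they are drawn in `C/[CH:7]=[CH:5]\[O:9][B:1](C)C.C[CH:2]=[O:8]>>C[C@@H:7]([CH:5]=[O:9])[C@@H:2](C)[O:8][B:1](C)C`. As drawn, from left to right, this step is an aldol addition of a boron enolate to an aldehyde over a ring of six in which boron passes from the enolate's oxygen to the aldehyde's.

On the left stand two molecules. One is the enolate: C7 carries a methyl group and one hydrogen and is double-bonded to C5, while C5 carries one hydrogen and O9, and O9 is bonded to B1, which holds two methyl groups. The methyl group on C7 and O9 stand on the same side of the C7-C5 double bond. The other molecule is the aldehyde, whose carbon C2 carries a methyl group and one hydrogen and is double-bonded to O8.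

On the right stands one molecule, an aldehyde with C5 as its carbon and O9 as its oxygen. Two new bonds are drawn: C7-C2 forms between the two carbons that carry methyl groups, and B1-O8 forms between boron and the oxygen of the starting aldehyde. O9-B1 breaks. In the same step C7-C5 drops to a single bond, C5-O9 rises to a double bond, and O8-C2 drops to a single bond. C7 and C2 are both stereocentres in the product, each with its configuration drawn.

Each reaction energy is the difference between the separate, relaxed molecules of the two sides: what the product side has, less what the reactant side has; throughout this class two molecules become one; everything here is at B3LYP-D3(BJ)/def2-SVP in the gas phase, the geometries and harmonic frequencies too; free energies are for ideal gases at 298.15 K, each species at 1 atm; the entropy term of a correction is minus that temperature times the change of entropy, so a loss of entropy gives it a plus sign. In electronic energy the reaction energy is -23.6 kcal/mol, in free energy -7.7 kcal/mol: this step's correction comes to +15.9 kcal/mol. +13.1 kcal/mol is the entropy term by itself: two freely moving molecules have become one, which trades translation and rotation for vibration; zero-point energy and thermal enthalpy make up the other +2.8 kcal/mol of the correction. Across all classes, over 30,148 computed steps in which two molecules become one (none larger than 28 non-hydrogen atoms), the median of the corrections is +18.1 kcal/mol and four in five fall between +16.0 kcal/mol and +19.8 kcal/mol; for a similar step of a class not counted here the rule by the count of molecules says: add 18.1 kcal/mol to its electronic reaction energy; margin 2.1 kcal/mol. That margin comes from the classes counted, most of them cycloadditions, and does not hold for every class: many steps that join two molecules add only about 15 kcal/mol. In this class by itself 70 steps are counted: a median correction of +16.3 kcal/mol, with four in five from +15.0 kcal/mol to +16.9 kcal/mol; the step told here stands inside that range. With the class known, add 16.3 kcal/mol to a further step's electronic reaction energy to get the one in free energy, with a margin of 1.3 kcal/mol, and at least four in five of the counted corrections lie that near the median; such a margin covers the correction alone and says nothing of how accurate either reaction energy is. Here the rule by the count of molecules yields -5.5 kcal/mol and the calculation -7.7 kcal/mol: a gap of 2.2 kcal/mol, outside that rule's margin of 2.1 kcal/mol. The class's rule yields -23.6 kcal/mol plus 16.3 kcal/mol, that is -7.3 kcal/mol, and leaves 0.4 kcal/mol to the computed -7.7 kcal/mol: inside the class's margin of 1.3 kcal/mol; here the class's rule comes nearer.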